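`CCC[CH2:6][OH:8].COC[N:2]=[CH2:3]>>CCC[CH:6]=[O:8].COC[NH:2][CH3:3]`

`CCC[CH2:6][OH:8].Fc1cc(F)cc([N:2]=[CH2:3])c1>>CCC[CH:6]=[O:8].Fc1cc(F)cc([NH:2][CH3:3])c1`

As drawn, from left to right, either reaction is an uncatalysed transfer of two hydrogens from an alcohol to an imine.

The single change between the two structures is the group on N2: the methoxymethyl member carries a methoxymethyl group there, the 3,5-difluorophenyl member a 3,5-difluorophenyl group. In the methoxymethyl member, a methylene carbon links N2 to an ether oxygen, and that oxygen bears a methyl group. In the 3,5-difluorophenyl member, N2 is bonded directly to a carbon of a benzene ring, and fluorine atoms stand on the two ring positions meta to that carbon. In both members the varied group sits on a reacting atom, N2. Both members share the alcohol, a straight chain of four carbons. C6 stands at the end of that chain and bears O8 and H6, and O8 bears H8. The imine carbon C3 is a terminal methylene carbon, double-bonded to N2. Two bonds form, H6-C3 and H8-N2, and two break, H6-C6 and O8-H8. C6-O8 rises to a double bond, and C3-N2 drops to a single bond. One product of both members is butanal, with C6 as its carbonyl carbon. The other is a secondary amine: N2 bears the former H8, the varied group and C3, which is now a methyl group.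

For either member a barrier is the height above the separated molecules; no lower barrier is named where the two lie within 1.0 kcal/mol; the numbers compared are barriers at B3LYP-D3(BJ)/def2-SVP in the gas phase; each structure is optimised at B3LYP-D3(BJ)/def2-SVP, and the harmonic frequencies are computed on it at the same level; the zero-point-corrected energy is the electronic energy plus the zero-point energy of the harmonic vibrations.

The methoxymethyl member's barrier stands at 17.0 kcal/mol and the 3,5-difluorophenyl member's at 14.2 kcal/mol in electronic energy; the gap is 2.8 kcal/mol, and the lower barrier is the 3,5-difluorophenyl member's.

In the zero-point-corrected energy the calculation gives 15.1 kcal/mol for the methoxymethyl member and 11.7 kcal/mol for the 3,5-difluorophenyl member: the 3,5-difluorophenyl member has the lower barrier, by 3.4 kcal/mol.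

The methoxymethyl member's barrier moves by -1.9 kcal/mol from electronic energy to the zero-point-corrected energy, the 3,5-difluorophenyl member's by -2.5 kcal/mol; the gap, the 3,5-difluorophenyl member's barrier less the methoxymethyl member's, goes from -2.8 kcal/mol to -3.4 kcal/mol: a move of 0.6 kcal/mol.

Across 192 counted pairs of 189 reactions in this class, barriers move by 1.6 kcal/mol in the median, gaps by 0.2 kcal/mol, each taken without its sign; in eight of ten pairs the gap moves by 0.6 kcal/mol at most; the order that is called in electronic energy, in 103 pairs, stands in the zero-point-corrected energy in 94, is turned round in none and is too close to call in 9; this pair is among those counted.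

If a further pair of this class is in question, the estimate of the gap in the zero-point-corrected energy is the gap in electronic energy, to within 0.6 kcal/mol in eight cases of ten; a barrier by itself moves by 1.6 kcal/mol in the median, at least twice as far as a gap (0.2 kcal/mol); these numbers leave aside how near the harmonic treatment comes to the truth.

For this pair the gap's move is 0.6 kcal/mol: within the 0.6 kcal/mol that covers eight cases of ten; the pair's order holds: the 3,5-difluorophenyl member has the lower barrier in electronic energy and in the zero-point-corrected energy.

How often such an estimate holds was counted on some computed cases of the class; for further cases it may hold less often.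

With the geometries unchanged, a better level, ωB97M-V/def2-TZVP, gives electronic barriers of 27.9 kcal/mol for the methoxymethyl member and 25.2 kcal/mol for the 3,5-difluorophenyl member.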